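Bonds to track in `FC(F)(F)/[CH:5]=[CH:4]/[CH2:1][B:7]1OCCO1>>FC(F)(F)[C@H:5]([CH:4]=[CH2:1])[B:7]1OCCO1`: B7-C5 forms and B7-C1 breaks. The step drawn here, read from left to right, is a 1,3-borotropic shift of an allylboron compound.

Start with the left side. The reactant is a three-carbon chain, C1, C4 and C5, with boron on one end and a trifluoromethyl group on the other. C1 is a methylene carbon joined to B7 and to C4. C4 and C5 are the two carbons of the double bond, each with one hydrogen. As drawn, the trifluoromethyl group and the C1 methylene stand trans across that double bond. B7 carries two oxygens as well as C1. The glycol ester ring is five-membered in both molecules, with two oxygens and two methylene carbons alongside the boron.

Now the right side, an isomer of the reactant. The same chain is there, with the boron at its other end. C5 bears four different things: B7, the trifluoromethyl group, C4 and one hydrogen. It is a stereocentre, drawn with one defined configuration. C4 still has its one hydrogen. C1 is a terminal methylene, bonded to C4 and to two hydrogens, with the boron gone from it.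

Account of the step, bond by bond. B7 leaves C1 and arrives at C5, two carbons along the chain, with C4 between them. B7-C5 forms. B7-C1 breaks. C1-C4 rises to a double bond. C4-C5 drops to a single bond. The double bond thus moves one position along the chain, from the end carrying the trifluoromethyl group to the end that used to carry boron. Four atoms carry all of these changes: B7, C1, C4 and C5. The hydrogens stay on their carbons, and the ester ring comes through intact, its two oxygens still on B7.

What the reacting atoms bear is the thing to remember here. In the reactant, the carbon holding boron has two hydrogens besides C4. In the product, the carbon holding boron also bears the trifluoromethyl group, and boron and that group share C5.

Energies are electronic, at B3LYP-D3(BJ)/def2-SVP in the gas phase, counted from the minimum at the reactant end of the path; how far a bond has come means the share made of its change in Wiberg bond order between the path's two ends. 42.1 kcal/mol up to the saddle point, +0.7 kcal/mol from end to end of the path. The saddle point in numbers: B7-C5 1.86 Å (bond order 0.47) and B7-C1 1.87 Å (bond order 0.48). On the mean the two forming and breaking bonds have come 51% of their way at the saddle point; the 135 steps of its class computed alike show a median of 54%, eight of ten between 49% and 59%: this step lies inside that span. Cut in two at their median reaction energy, +4.5 kcal/mol, these steps part so: the less uphill half has its saddle points at a median of 52%, the other half at 54%: 2 points apart, the less uphill half the less far along, but step by step the tie is weak (a correlation of +0.49 between reaction energy and progress; under +0.50): in this class the two halves do not part clearly; this step is of the less uphill half. Beside two other classes computed alike, from the most downhill on, each with its median reaction energy and the median of how far the bonds have come at its saddle points: 54 steps of the kind a 1,3-dipolar cycloaddition of a nitrile imine to a carbonyl group: -42.9 kcal/mol, 26%; 50 steps of the kind a 1,3-dipolar cycloaddition of a nitrile oxide to a carbonyl group: -28.4 kcal/mol, 30%; this step's own class, 135 steps: +4.5 kcal/mol, 54%. A next step of this step's class has 5 points to allow for around the class's median: eight of ten or more of its steps keep within that.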